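Student: If carbon monoxide leaves this ring, how does the path run and how high is the climb?

Start with what is drawn. The reactant `Fc1ccccc1[C:7]1=[CH:8][CH2:1][C:6](=[O:9])[CH2:3]1` is a five-membered ring. The carbonyl carbon C6 carries the oxygen O9 and sits between two methylene groups, C1 and C3. The remaining two ring atoms, C7 and C8, share the ring's double bond, and C7 carries the fluorophenyl group. C1 is joined to C8, which bears a hydrogen, while C3 is joined to the aryl-bearing C7. The products are `[O+:9]#[C-:6]` and the open chain `Fc1ccccc1[C:7]([CH:8]=[CH2:1])=[CH2:3]`. To get there, C1-C6 breaks and C3-C6 breaks. C1-C8 rises to a double bond, and so does C7-C3. C8-C7 drops to a single bond, and C6-O9 rises to a triple bond.

A forecaster who saw only these structures expected the loss of carbon monoxide to run as one event with no intermediate. The forecaster reasoned that two carbon-carbon single bonds would have to stretch a good way before the new diene gives anything back, so it expected a high barrier. It thought the aryl group on C7 should take something off that barrier by conjugating with the growing diene. On the sequence, the forecaster reasoned that stretching C1-C6 would spread allylic character over C1, C8 and C7, with the aryl group at the end of that unit where it could help. Stretching C3-C6 would, in the forecaster's view, put the aryl group on the middle atom, where it should help less. It therefore expected C1-C6 to change before C3-C6. The forecaster also judged that the transition state would be central, because both bonds should be stretched before the diene is set up.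

Now follow the path. Two conventions come beforehand: what follows is electronic energy at B3LYP-D3(BJ)/def2-SVP in the gas phase wherever nothing else is named, with each barrier counted from the minimum at the reactant end of the path, and by bond order is meant the Wiberg bond order in the IAO basis, by charge the IAO charge.

Look at the two bonds from C6 to its methylene neighbours on the way up: 24% into the stretch of the path in which the bonds change, the electronic energy at B3LYP-D3(BJ)/def2-SVP in the gas phase stands at 39.9 kcal/mol above the minimum at the reactant end of the path; C1-C6 is 1.90 Å long (bond order 0.72), C3-C6 is 1.74 Å long (0.81). The next thing to ask is where the top lies; the transition state lies at 51% of the stretch of the path in which the bonds change. On that placement, the blind forecast that the transition state would be central holds: judged by how far the bond changes have come, the transition state is central. The top of the path corresponds to a 55.6 kcal/mol barrier in electronic energy above the minimum at the reactant end of the path at B3LYP-D3(BJ)/def2-SVP in the gas phase. On the same geometries, the second level gives a 57.0 kcal/mol barrier in electronic energy above the minimum at the reactant end of the path at ωB97M-V/def2-TZVP//B3LYP-D3(BJ)/def2-SVP in the gas phase. As to the height, the blind forecast of 46.0 kcal/mol for the barrier in electronic energy above the minimum at the reactant end of the path at B3LYP-D3(BJ)/def2-SVP in the gas phase came out 9.6 kcal/mol too low.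

Beyond the top, look again at the same two bonds as carbon monoxide departs: 74% into the stretch of the path in which the bonds change, the electronic energy at B3LYP-D3(BJ)/def2-SVP in the gas phase stands at 48.5 kcal/mol above the minimum at the reactant end of the path; C1-C6 is 2.43 Å long (bond order 0.14), C3-C6 is 2.34 Å long (0.17). Concerning the shape of the path, the blind forecast that the path would run in one stage holds: the path has a single stage.

What remains is how the two breaking bonds stand to each other. In the calculation, C1-C6 reaches half of its change at 44% of the stretch of the path in which the bonds change, and C3-C6 reaches half of its change at 49% of that stretch. The blind forecast that C1-C6 would change before C3-C6 along the path has the numbers leaning in its favour: they put C1-C6 ahead, though not by enough on every measure for a firm call.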